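`Fc1cc(F)cc([C:4]2=[CH:2][CH2:8][N:6]=[N:1][CH2:9]2)c1`

How high is the barrier of this step, and which number should I quote as the barrier?

Look first at the drawn ring: an aryl group carrying two fluorines sits on C4, C4 is double-bonded to C2, and the methylene carbons C8 and C9 each hold one nitrogen of the N1-N6 double bond. The whole step as drawn is `Fc1cc(F)cc([C:4]2=[CH:2][CH2:8][N:6]=[N:1][CH2:9]2)c1>>Fc1cc(F)cc([C:4]([CH:2]=[CH2:8])=[CH2:9])c1.[N:6]#[N:1]`. Reading across, C8-N6 and C9-N1 break. C8-C2 and C4-C9 each rise to a double bond, C2-C4 drops to a single bond, and N1-N6 rises to a triple bond.

The step drawn here, read from left to right, is a retro-Diels-Alder loss of dinitrogen from a 3,6-dihydropyridazine to a diene.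

The forecaster reasoned that the stability of the new nitrogen-nitrogen triple bond would drive the step. From the structures one would expect a strongly downhill reaction, with two carbon-nitrogen single bonds traded for two new pi bonds. The forecaster judged that the barrier should lie beneath that of a hydrocarbon ring of the same kind. It also expected the aryl group on C4 to stabilise the saddle point through conjugation with the developing diene.

Before any number, we need one convention: energies are given in electronic energy at ωB97M-V/def2-TZVP//B3LYP-D3(BJ)/def2-SVP in the gas phase, unless something else is named, and a barrier is counted from the reactant at its lowest located minimum. Your first answer is a barrier in electronic energy above the reactant at its lowest located minimum at ωB97M-V/def2-TZVP//B3LYP-D3(BJ)/def2-SVP in the gas phase that comes to 12.6 kcal/mol. The blind forecast of 34.0 kcal/mol for the barrier in electronic energy above the reactant at its lowest located minimum at ωB97M-V/def2-TZVP//B3LYP-D3(BJ)/def2-SVP in the gas phase came out 21.4 kcal/mol too high.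

Now we keep the saddle point and change the kind of energy. Zero-point energy is the vibrational energy that a molecule keeps even in its lowest state. Including it, the calculation arrives at a barrier in electronic energy with zero-point energy above the reactant at its lowest located minimum at ωB97M-V/def2-TZVP//B3LYP-D3(BJ)/def2-SVP in the gas phase that comes to 10.9 kcal/mol. Enthalpy brings a barrier in enthalpy above the reactant at its lowest located minimum at ωB97M-V/def2-TZVP//B3LYP-D3(BJ)/def2-SVP in the gas phase that comes to 11.0 kcal/mol. Free energy comes next, with a barrier in free energy (harmonic, 1 atm) above the reactant at its lowest located minimum at ωB97M-V/def2-TZVP//B3LYP-D3(BJ)/def2-SVP in the gas phase that comes to 10.8 kcal/mol. A change of standard state brings a barrier in free energy (harmonic, 1 M) above the reactant at its lowest located minimum at ωB97M-V/def2-TZVP//B3LYP-D3(BJ)/def2-SVP in the gas phase that comes to 10.8 kcal/mol.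

Next we keep the geometries and change the method. With the saddle point and the minima on both sides kept as optimised at B3LYP-D3(BJ)/def2-SVP, the barrier in electronic energy above the reactant at its lowest located minimum in the gas phase comes to 9.8 kcal/mol at B3LYP-D3(BJ)/def2-SVP, 9.0 kcal/mol at B3LYP-D3(BJ)/6-31G(d), 12.3 kcal/mol at PBE0-D3(BJ)/def2-TZVP, 15.4 kcal/mol at ωB97X-D/def2-SVP and 12.6 kcal/mol at ωB97M-V/def2-TZVP.

Solvent comes last. For the first solvent, going from the gas phase to a conductor-like polarizable continuum model of toluene at B3LYP-D3(BJ)/def2-SVP, in electronic energy, raises the barrier, counted from the reactant at its lowest located minimum, by 1.1 kcal/mol. For the second, going from the gas phase to a conductor-like polarizable continuum model of acetonitrile at B3LYP-D3(BJ)/def2-SVP, in electronic energy, raises the barrier, counted from the reactant at its lowest located minimum, by 2.1 kcal/mol.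

Finally, we look at where the step leads. The step delivers a -35.5 kcal/mol reaction energy in electronic energy between the minima at the two ends of the path at ωB97M-V/def2-TZVP//B3LYP-D3(BJ)/def2-SVP in the gas phase. The blind forecast of -44.0 kcal/mol for the reaction energy in electronic energy between the separate, relaxed molecules of the two sides at ωB97M-V/def2-TZVP//B3LYP-D3(BJ)/def2-SVP in the gas phase came out 8.5 kcal/mol too low.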